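A: Read the drawn structures before anything else. The methyl member is `C[NH:2][CH2:7][CH:5](C)[N:9]=O`, the hydroxy member `C[NH:2][CH2:7][CH:5](O)[N:9]=O`. In both, C5 carries the nitroso nitrogen N9, C7 carries the amine nitrogen N2, and C5 is bonded to C7.

B: And the one group that differs?

A: It sits on C5 itself, an atom that gives up a bond. Written out, the methyl case is `C[NH:2][CH2:7][CH:5](C)[N:9]=O>>C[CH:5]=[CH2:7].C[NH:2][N:9]=O`. N2-N9 forms, C5-N9 breaks, C7-N2 breaks, and the four atoms N2, C7, C5 and N9 make up the ring of the transition state. The products are an alkene and a nitrosamine, the latter being the same molecule in both members.

B: What would one say with the structures alone?

A: The forecaster reasoned that C5-N9 would be the bond that gives most, pushed open by the amine lone pair. It thought that C5 would then be short of electrons at the saddle point. The forecaster argued that an oxygen lone pair on C5 should feed that carbon directly, and that a methyl group could offer only weak help. It thought that an internal contact of the hydroxyl hydrogen with the nitroso oxygen or with N2 might steady the reactant, and it expected this to trim the advantage of the hydroxy member without removing it.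

B: Conventions, then the energies.

A: Throughout, energies are given in electronic energy at B3LYP-D3/TZVP in the gas phase, unless something else is named, and a barrier is counted from the reactant as the data set optimised it on its own. The energies are the RGD1 data set's own, at B3LYP-D3/TZVP; the set assigned each saddle point to its reaction with a trained classifier and reports no path followed from any of them at a DFT level; bond orders and charges are ours, at B3LYP-D3(BJ)/def2-SVP on the data set's geometries.

B: Which member has the lower barrier?

A: On that question, the blind forecast that the hydroxy member would have the lower barrier does not hold: the barrier in electronic energy at B3LYP-D3/TZVP in the gas phase (above the reactant as the data set optimised it on its own) for the methyl member, 56.8 kcal/mol, is lower than that for the hydroxy member, 59.2 kcal/mol.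

B: And the distance between them?

A: The calculation gives it directly: the barrier in electronic energy at B3LYP-D3/TZVP in the gas phase (above the reactant as the data set optimised it on its own) of the hydroxy member lies 2.4 kcal/mol above that of the methyl member. On the size of the gap, the blind forecast of 4.0 kcal/mol for the gap by which the hydroxy member would lie below the other, both barriers taken in electronic energy at B3LYP-D3/TZVP in the gas phase (above the reactant as the data set optimised it on its own), came out 6.4 kcal/mol too large.

B: Now the saddle points. The argument turned on C5, and I want its charge.

A: A word on definitions: charges are IAO charges and bond orders are Wiberg bond orders in the IAO basis, at B3LYP-D3(BJ)/def2-SVP on the data set's geometries. For the carbon that bears the varied group, the calculation finds that the charge on C5 at the transition state of the hydroxy member, 0.02 e, is more positive than that at the transition state of the methyl member, -0.18 e. By these charges, the guess that C5 would be short of electrons does not hold for the methyl member, and in the hydroxy member C5 is about neutral.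

B: Its partner in the breaking bond is N9.

A: There, the charge on N9 at the transition state of the hydroxy member, 0.09 e, is more negative than that at the transition state of the methyl member, 0.12 e.

B: What about C7, N2 and the three bonds?

A: By the calculation, the two members are about the same in the mean share of their change in bond order that the three forming and breaking bonds have made, the charge on C7, the charge on N2 and the synchronicity, all at the transition state. As for position, the transition state is central in both members.

B: Where does each step finish in energy?

A: For the two product sides the calculation finds that the reaction energy in electronic energy at B3LYP-D3/TZVP in the gas phase (between the molecules of the two sides, each as the data set optimised it on its own) for the hydroxy member, 6.7 kcal/mol, is higher than that for the methyl member, 5.2 kcal/mol.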